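The bonds to be made and broken stand in the labelled reaction `CC(C)(C)O[C@@:8](Oc1ccccc1)([N@H+:10](C/C1=C/CCCCCC1)C1CCN(Cc2ccc(Cl)cc2F)CC1)[O-:7].[c:3]1(=[O:6])cccc[nH:9]1>>CC(C)(C)O[C@@:8](Oc1ccccc1)([N:10](C1CCN(Cc2c(cc(Cl)cc2)F)CC1)C/C1=C/CCCCCC1)[OH:7].[n:9]1[c:3](cccc1)[OH:6]`. O7-H9 and H10-O6 form; N10-H10 and N9-H9 break. The change drawn is a proton relay by way of 2-pyridone which converts a zwitterionic tetrahedral adduct into the neutral one. In the substrate, C8 bears a tert-butoxy group, a phenoxy group, O7 and N10. O7 carries a formal negative charge and N10 a formal positive charge; N10 also holds H10, a cyclooctenylmethyl group and a piperidinyl group. In the pyridone, H9 is bonded to N9, and O6 is doubly bonded to C3, the ring carbon next to N9. In the products, the former H9 is bonded to O7 and the former H10 to O6, both formal charges are gone, and O6-C3 is drawn as a single bond.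

Throughout, the bond orders are Wiberg's, taken from GFN2-xTB. How far has each of the four bonds changed at the transition state? Which of the two hydrogens, H10 or H9, lies nearer its new oxygen there? In the reactants the calculation finds N10-H10 at 1.04 Å at the path's start and N9-H9 measuring 1.05 Å at the path's start. Turning to the transition state, N10-H10 at the saddle, 1.20 Å, is shorter than N9-H9, 1.57 Å. Of the two new bonds, H10-O6 in the transition structure, 1.32 Å, is longer than O7-H9, 1.04 Å. In the products, the optimised structure has O7-H9 at 1.00 Å at the end of the path and H10-O6 measuring 1.00 Å in the path's last minimum. For the two forming bonds, the saddle point shows a bond order of 0.68 for O7-H9 at the saddle point and a bond order of 0.34 for H10-O6. The two breaking bonds show a bond order of 0.54 for N10-H10 and a bond order of 0.17 for N9-H9.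

Both oxygens are also bonded to carbon, O7 to C8 and O6 to C3. What is the state of these carbon-oxygen bonds at the saddle point? The computed structure has a bond order of 1.06 for C8-O7 and a bond order of 1.32 for O6-C3.

What does the step cost? For the energies, numbers mean gas-phase free energy (298 K, 1 atm, low modes treated after Grimme), measured from the path's first minimum, unless noted; at the reactant end the molecules lie together as one complex. Behind coordinates and energies stands OrbMol v2, which is a neural network potential. The climb to the saddle point comes out as a barrier of 4.5 kcal/mol. And where do the products lie? For the step as a whole the computation yields a 2.4 kcal/mol reaction energy, between the two end minima, the products lying together as one complex. The barrier comes from one initial conformer. The potential approximates ωB97M-V in def2-TZVPD. One shift fitted to DFT on similar steps lowered the energy of the saddle point by three tenths of a kcal/mol.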